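`C[C-:2]([CH:1]=[CH2:3])[N+:6]#[C:7]C(F)(F)F`

Three groups sit around the reacting atoms in this case. A trifluoromethyl group stands on C7 and a methyl group on C2, and C2 also bears the vinyl unit, with C1 attached to C2 and C3 as its methylene end. Between C2 and C7 lies N6, bonded to C2 and triply bonded to C7. The drawing places a formal negative charge on C2 and a formal positive charge on N6. The step as drawn is `C[C-:2]([CH:1]=[CH2:3])[N+:6]#[C:7]C(F)(F)F>>C[C:2]1=[CH:1][CH2:3][C:7](C(F)(F)F)=[N:6]1`. The step drawn here, read from left to right, is a 1,5-electrocyclisation of a C-vinyl nitrile ylide.

Reading the two sides against each other, C7-C3 forms, C2-C1 rises to a double bond, C1-C3 drops to a single bond, and N6-C7 drops to a double bond. The product holds a five-membered ring containing one nitrogen atom. Going round it, one meets C2, C1, C3, C7 and N6. The right-hand drawing carries no formal charges.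

How high is the barrier to this step? Which number belongs to which kind of energy, and how far does each term added to the bare electronic energy move it?

Here the level is ωB97M-V/def2-TZVP//B3LYP-D3(BJ)/def2-SVP in the gas phase, energies are told in electronic energy and a barrier is measured from the reactant at its lowest located minimum, save where something else is named. The calculation arrives at a barrier of 12.2 kcal/mol at ωB97M-V/def2-TZVP//B3LYP-D3(BJ)/def2-SVP in the gas phase, in electronic energy, above the reactant at its lowest located minimum. The next term on the ladder brings a barrier of 11.4 kcal/mol at ωB97M-V/def2-TZVP//B3LYP-D3(BJ)/def2-SVP in the gas phase, in electronic energy with zero-point energy, above the reactant at its lowest located minimum. At B3LYP-D3(BJ)/def2-SVP in the gas phase, electronic energy with zero-point energy in place of electronic energy moves the barrier, counted from the reactant at its lowest located minimum, by 0.8 kcal/mol: the two values count as about the same.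

The enthalpy of activation is the difference in enthalpy between the transition state and the reactant. For this saddle point the computed value is a barrier of 10.9 kcal/mol at ωB97M-V/def2-TZVP//B3LYP-D3(BJ)/def2-SVP in the gas phase, in enthalpy, above the reactant at its lowest located minimum. At B3LYP-D3(BJ)/def2-SVP in the gas phase, enthalpy in place of electronic energy lowers the barrier, counted from the reactant at its lowest located minimum, by 1.3 kcal/mol.

Free energy is the next rung of the ladder. Its harmonic form comes to a barrier of 11.8 kcal/mol at ωB97M-V/def2-TZVP//B3LYP-D3(BJ)/def2-SVP in the gas phase, in free energy (harmonic, 1 atm), above the reactant at its lowest located minimum. At B3LYP-D3(BJ)/def2-SVP in the gas phase, free energy (harmonic, 1 atm) in place of electronic energy moves the barrier, counted from the reactant at its lowest located minimum, by 0.4 kcal/mol: the two values count as about the same. A separate treatment of the low modes yields a barrier of 11.9 kcal/mol at ωB97M-V/def2-TZVP//B3LYP-D3(BJ)/def2-SVP in the gas phase, in free energy (low modes after Grimme, 1 atm), above the reactant at its lowest located minimum.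

The standard state is the last choice to examine. The harmonic treatment then stands at a barrier of 11.8 kcal/mol at ωB97M-V/def2-TZVP//B3LYP-D3(BJ)/def2-SVP in the gas phase, in free energy (harmonic, 1 M), above the reactant at its lowest located minimum. The low-mode treatment stands at a barrier of 11.9 kcal/mol at ωB97M-V/def2-TZVP//B3LYP-D3(BJ)/def2-SVP in the gas phase, in free energy (low modes after Grimme, 1 M), above the reactant at its lowest located minimum.

Where does the step lead? The step has a -44.5 kcal/mol reaction energy at B3LYP-D3(BJ)/def2-SVP in the gas phase, in electronic energy, between the minima at the two ends of the path. The step has a -51.7 kcal/mol reaction energy at ωB97M-V/def2-TZVP//B3LYP-D3(BJ)/def2-SVP in the gas phase, in electronic energy, between the minima at the two ends of the path.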